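`C[C:5](C)=[N+:9]=[N-:3].Clc1ccccc1C[C:2]#[CH:6]`

I start from what is drawn. Two methyl groups sit on C5, the carbon of the diazo unit. N9 is the middle nitrogen and N3 the end nitrogen. C6 is the terminal alkyne carbon and carries one hydrogen. C2 carries a methylene group, and that methylene leads to a benzene ring with a chlorine on it.

I write the step out: `C[C:5](C)=[N+:9]=[N-:3].Clc1ccccc1C[C:2]#[CH:6]>>C[C:5]1(C)[N:9]=[N:3][C:2](Cc2ccccc2Cl)=[CH:6]1`.

The step drawn here, read from left to right, is a 1,3-dipolar cycloaddition of a diazo compound to an alkyne.

Bonds C5-C6 and N3-C2 form. C5-N9 drops to a single bond. C6-C2 drops to a double bond. The new ring has five atoms.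

How high should the climb be? The forecaster reasoned that the two methyl groups on C5 would make the diazo compound a better nucleophile. It reasoned that the benzyl group on the alkyne should be nearly neutral. The forecaster thought the orbital match should stay modest with no strong acceptor on the alkyne. The forecaster expected a barrier typical of an unactivated alkyne and lowered somewhat by those methyl groups.

And the energy of the whole step? The forecaster argued that the alkyne pi bond should be weak against the two sigma bonds gained. It expected a strong release of energy on that count. The forecaster reasoned that quaternary C5 would bar the way to a pyrazole and deny the product that extra stabilisation.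

Now I need numbers, and I fix the convention: unless something else is named, an energy here is an electronic energy at ωB97M-V/def2-TZVP on geometries from B3LYP-D3(BJ)/def2-SVP in the gas phase and a barrier is counted from the separated molecules. The calculation gives a 12.5 kcal/mol barrier at ωB97M-V/def2-TZVP//B3LYP-D3(BJ)/def2-SVP in the gas phase, in electronic energy, above the separated molecules. The blind forecast of 13.0 kcal/mol for the barrier in electronic energy above the separated molecules at ωB97M-V/def2-TZVP//B3LYP-D3(BJ)/def2-SVP in the gas phase came out 0.5 kcal/mol too high, which counts as a hit.

Now the starting point. The two partners can also sit side by side as a complex at the reactant end of the path. I take that minimum as a second zero. That zero carries a 17.5 kcal/mol barrier at ωB97M-V/def2-TZVP//B3LYP-D3(BJ)/def2-SVP in the gas phase, in electronic energy, above the complex of the two partners.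

I check the gap between the two zeros at the level of the geometries. Counted from the complex of the two partners the barrier in electronic energy at B3LYP-D3(BJ)/def2-SVP in the gas phase is 6.6 kcal/mol higher than counted from the separated molecules. Keep basis-set superposition in mind: with a double-zeta basis, partners that sit close use each other's basis functions, so the complex and the saddle point both come out a few kcal/mol too low relative to the separated molecules.

Now I keep the structures and change the level. One set of structures, the saddle point and the minima on both sides as optimised at B3LYP-D3(BJ)/def2-SVP, gives a barrier in electronic energy above the separated molecules in the gas phase of 9.6 kcal/mol at B3LYP-D3(BJ)/def2-SVP, 8.6 kcal/mol at B3LYP-D3(BJ)/6-31G(d), 9.4 kcal/mol at PBE0-D3(BJ)/def2-SVP, 11.0 kcal/mol at PBE0-D3(BJ)/def2-TZVP and 12.5 kcal/mol at ωB97M-V/def2-TZVP. I take the shifts one at a time. The first check keeps the functional and swaps the basis set: from B3LYP-D3(BJ)/def2-SVP to B3LYP-D3(BJ)/6-31G(d)//B3LYP-D3(BJ)/def2-SVP the barrier, counted from the separated molecules, moves by 1.0 kcal/mol: the two values count as about the same; both barriers are in electronic energy in the gas phase. The second swaps the functional: from B3LYP-D3(BJ)/def2-SVP to PBE0-D3(BJ)/def2-SVP//B3LYP-D3(BJ)/def2-SVP the barrier, counted from the separated molecules, moves by 0.2 kcal/mol: the two values count as about the same; both barriers are in electronic energy in the gas phase. The third swaps the functional and the basis set: from B3LYP-D3(BJ)/def2-SVP to PBE0-D3(BJ)/def2-TZVP//B3LYP-D3(BJ)/def2-SVP the barrier, counted from the separated molecules, rises by 1.4 kcal/mol; both barriers are in electronic energy in the gas phase.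

Where does the step lead? I start with a reaction energy of -51.1 kcal/mol at B3LYP-D3(BJ)/def2-SVP in the gas phase, in electronic energy, between the minima at the two ends of the path. Next comes a reaction energy of -56.1 kcal/mol at ωB97M-V/def2-TZVP//B3LYP-D3(BJ)/def2-SVP in the gas phase, in electronic energy, between the minima at the two ends of the path. I end with a reaction energy of -61.4 kcal/mol at ωB97M-V/def2-TZVP//B3LYP-D3(BJ)/def2-SVP in the gas phase, in electronic energy, between the separate, relaxed molecules of the two sides. The blind forecast of -40.0 kcal/mol for the reaction energy in electronic energy between the separate, relaxed molecules of the two sides at ωB97M-V/def2-TZVP//B3LYP-D3(BJ)/def2-SVP in the gas phase came out 21.4 kcal/mol too high.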